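Note to self: start at the reacting atoms. In the carbonyl oxide `[CH2:3]=[O+:4][O-:9]`, C3 carries two hydrogens and is double-bonded to O4; O4 has the formal plus charge, and its neighbour O9, the end of the chain, has the formal minus charge. In the alkene `c1cc([CH:7]=[CH2:2])ccn1`, C2 is a methylene end with two hydrogens, and C7 carries one hydrogen and a pyridine ring, attached through the ring carbon opposite the ring nitrogen. On the product side stands `c1cc([C@H:7]2[O:9][O:4][CH2:3][CH2:2]2)ccn1`. As drawn, from left to right, this step is a 1,3-dipolar cycloaddition of a carbonyl oxide to an alkene.

Two bonds are new in the product: C3-C2 joins the carbon of the carbonyl oxide to the methylene end, and O9-C7 joins the terminal oxygen to the carbon bearing the pyridine ring. No link between two atoms is gone: the double bonds C3-O4 and C2-C7 each drop to a single bond. Both formal charges are gone, and the product is a neutral molecule. The new ring has five members, C7, O9, O4, C3 and C2, with the two oxygens adjacent. C7 now has four different neighbours, O9, C2, a hydrogen and the pyridine ring, and the product is drawn with one configuration there.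

By reaction energy is meant the difference between the separate, relaxed molecules of the two sides; the energies are electronic, in the gas phase; one set of geometries, optimised at B3LYP-D3(BJ)/def2-SVP, serves both levels. This step's reaction energy is -61.5 kcal/mol at B3LYP/def2-SVP and -66.0 kcal/mol at B3LYP-D3(BJ)/def2-SVP; the shift is -4.5 kcal/mol. Within the class, over 241 counted steps, the shift has its median at -5.2 kcal/mol; -6.5 kcal/mol to -4.5 kcal/mol holds eight of ten; among those counted, this step lies at the upper end of that span. On a further step of the class, the reaction energy at B3LYP-D3(BJ)/def2-SVP is estimated as the one at B3LYP/def2-SVP less 5.2 kcal/mol, give or take 1.3 kcal/mol, that span's farthest reach from its median; what the margin covers is the shift's spread among the counted steps, not the error of either level. Worked on this step, -61.5 kcal/mol less 5.2 kcal/mol makes -66.7 kcal/mol; the calculation at B3LYP-D3(BJ)/def2-SVP has -66.0 kcal/mol, a gap of 0.7 kcal/mol, inside the margin.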